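`O=c1o[cH:6][cH:1][cH:2][c:9]1C(F)(F)F.[CH:3]#[CH:5]>>O=C1O[C@H:6]2[CH:1]=[CH:2][C@:9]1(C(F)(F)F)[CH:3]=[CH:5]2`

`O=c1o[cH:6][cH:1][cH:2][c:9]1C(F)(F)F.c1ccc([C:3]#[CH:5])nc1>>O=C1O[C@@H:6]2[CH:1]=[CH:2][C@@:9]1(C(F)(F)F)[C:3](c1ccccn1)=[CH:5]2`

As drawn, from left to right, either reaction is a Diels-Alder reaction of a 2-pyrone with an alkyne.

One change separates the two structures: C3 of the alkyne carries a hydrogen in the hydrogen member and a 2-pyridyl group in the 2-pyridyl member. The pyrone is the same in both, a six-membered ring made up of the ring oxygen, the carbonyl carbon, C9, C2, C1 and C6. C6 is bonded to the ring oxygen and C9 to the carbonyl carbon, and C9 also bears a trifluoromethyl group. The alkyne is ethyne in the hydrogen member. In the 2-pyridyl member, the pyridine ring is attached to C3 through the carbon next to the ring nitrogen, and C5 keeps its hydrogen. Two bonds form in both reactions: C9-C3 and C6-C5. Nothing breaks as drawn. C2-C1 rises to a double bond, while C9-C2 and C1-C6 each drop to a single bond. C3-C5 goes from triple to double. The changed group therefore sits directly on an atom that gains a bond. Both products are bridged bicyclic lactones with C6 and C9 as bridgeheads. Three two-atom bridges link them: C2-C1, C3-C5, and the lactone's oxygen and carbonyl carbon. In the 2-pyridyl member's product, the group stays on C3, now an alkene carbon bonded to C9.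

No structure is optimised anew for either level: the geometries are those of B3LYP-D3(BJ)/def2-SVP; at 1.0 kcal/mol or less a gap counts as too close to call; the kind of energy and the medium stay the same throughout: electronic energy, in the gas phase; for either member a barrier is the height above the separated molecules. At B3LYP-D3(BJ)/def2-SVP the calculation gives 17.9 kcal/mol for the hydrogen member and 14.2 kcal/mol for the 2-pyridyl member; the gap is 3.7 kcal/mol, and the lower barrier is the 2-pyridyl member's. At B3LYP-D3(BJ)/def2-TZVP one finds a barrier of 21.5 kcal/mol for the hydrogen member and of 18.8 kcal/mol for the 2-pyridyl member: the 2-pyridyl member has the lower one, by 2.7 kcal/mol. Set against B3LYP-D3(BJ)/def2-SVP, B3LYP-D3(BJ)/def2-TZVP moves the hydrogen member's barrier by +3.6 kcal/mol and the 2-pyridyl member's by +4.6 kcal/mol; taken as the 2-pyridyl member's barrier less the hydrogen member's, the gap is -3.7 kcal/mol at B3LYP-D3(BJ)/def2-SVP and -2.7 kcal/mol at B3LYP-D3(BJ)/def2-TZVP, a move of 1.0 kcal/mol. Across 533 counted pairs of 315 reactions in this class, a gap moves by 0.5 kcal/mol in the median where a barrier moves by 3.7 kcal/mol (sizes alone), and by 1.0 kcal/mol or less in eight pairs of ten; among the 344 pairs with a called gap at B3LYP-D3(BJ)/def2-SVP the order is the same at B3LYP-D3(BJ)/def2-TZVP for 296, the other way round for none and too close to call for 48; this pair is one of those counted. With a further pair of the class in view, the gap at B3LYP-D3(BJ)/def2-SVP stands for the gap at B3LYP-D3(BJ)/def2-TZVP, give or take 1.0 kcal/mol in eight cases of ten; a barrier by itself moves by 3.7 kcal/mol in the median, at least twice as far as a gap (0.5 kcal/mol); none of these numbers says how accurate either level is. For this pair the gap's move is 1.0 kcal/mol: within the 1.0 kcal/mol of eight in ten; the pair's order holds: the 2-pyridyl member has the lower barrier at B3LYP-D3(BJ)/def2-SVP and at B3LYP-D3(BJ)/def2-TZVP.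

How often such an estimate holds was counted on some computed cases of the class; for further cases it may hold less often.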